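`CC(=O)N(C)[C:5]1=[C:2](C(F)(F)F)[N:4](C)[C:1](=[O:3])[C:7]1=O>>CC(=O)N(C)[C:5](/[C:2](C(F)(F)F)=[N:4]/C)=[C:7]=O.[C-:1]#[O+:3]`

`CC(C)O[C:5]1=[C:2](C(F)(F)F)[N:4](C)[C:1](=[O:3])[C:7]1=O>>CC(C)O[C:5](/[C:2](C(F)(F)F)=[N:4]/C)=[C:7]=O.[C-:1]#[O+:3]`

One class holds both reactions shown: taken from left to right as drawn, either one is a loss of carbon monoxide from a pyrrole-2,3-dione to an imidoylketene.

The single change between the two structures is the group on C5: the acetyl(methyl)amino member has an acetyl(methyl)amino group there, attached through its nitrogen, and the isopropoxy member has an isopropoxy group, attached through its oxygen. The left-hand side of each reaction is one molecule with a five-membered ring. That ring runs C5, C2, N4, C1, C7, with a double bond between C5 and C2, O3 as a carbonyl oxygen on C1, and a carbonyl oxygen on C7 as well. The right-hand side of each reaction is two molecules: an open-chain imidoylketene and carbon monoxide, which is made up of C1 and O3.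

For both reactions, N4-C1 and C1-C7 are gone on the right, so the ring is open and C1 has left with O3. No bond on the right joins two atoms that were unbonded on the left. C5-C2 drops to a single bond. N4-C2 rises to a double bond, and so does C7-C5. C1-O3 rises to a triple bond.

On the left, the changed group stands on C5, an atom at one end of both C5-C2 and C7-C5, and next to C7, which is an end of the broken C1-C7. On the right, it stands on C5 of the open chain, directly on the carbon that links C7 and C2.

The structures of reactants and products were optimised once, in the gas phase, and both media use them; what is compared throughout is the electronic reaction energy at B3LYP-D3(BJ)/def2-SVP; one definition serves both members: right-hand side less left-hand side, taken between the separate, relaxed molecules of the two sides; lower means further towards the negative; at 1.0 kcal/mol or less apart, two reaction energies are too close to call.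

Taken in the gas phase, the reaction energy is 39.7 kcal/mol in the acetyl(methyl)amino member's case and 45.8 kcal/mol in the isopropoxy member's; the two differ by 6.1 kcal/mol, with the acetyl(methyl)amino member the lower.

For the reaction energy in a conductor-like polarizable continuum model of acetonitrile the calculation returns 42.7 kcal/mol for the acetyl(methyl)amino member and 48.1 kcal/mol for the isopropoxy member; the difference comes to 5.4 kcal/mol, and the lower value belongs to the acetyl(methyl)amino member.

On paper, the isopropoxy member's reaction forwards and the acetyl(methyl)amino member's backwards add up to an exchange, whose energy is the isopropoxy member's reaction energy less the acetyl(methyl)amino member's.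

From the gas phase to the conductor-like model of acetonitrile, +3.0 kcal/mol is the shift of the acetyl(methyl)amino member's reaction energy and +2.3 kcal/mol that of the isopropoxy member's; the difference between the two changes by 0.7 kcal/mol, from +6.1 kcal/mol to +5.4 kcal/mol.

From 139 reactions of this class 202 pairs were formed and counted: a reaction energy shifts by 4.5 kcal/mol in the median, a difference by 0.7 kcal/mol (sizes only); eight in ten differences change by 1.6 kcal/mol at most; 150 pairs can be ranked in the gas phase, and in the conductor-like model of acetonitrile the ranking is unchanged in 135, reversed in none and lost, as too close, in 15; this pair is part of that count.

In the case of one more pair from this class, the difference in the conductor-like model of acetonitrile can be put equal to the one in the gas phase, a rule that is off by 1.6 kcal/mol or less eight times out of ten; the lower member stays the lower in 135 of 150 pairs that can be ranked; for a single reaction energy the median shift is 4.5 kcal/mol, two times the difference's 0.7 kcal/mol or more; agreement between the two settings is counted; the accuracy of the continuum model is a separate matter.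

This pair: a change of 0.7 kcal/mol in the difference, within the 1.6 kcal/mol that covers eight pairs in ten; the acetyl(methyl)amino member stays the lower member, in the gas phase and in the conductor-like model of acetonitrile.

How often such an estimate holds was counted on some computed cases of the class; for further cases it may hold less often.

With the geometries unchanged, a better level, ωB97M-V/def2-TZVP, gives gas-phase reaction energies of +30.1 kcal/mol for the acetyl(methyl)amino member and +35.4 kcal/mol for the isopropoxy member.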